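Groups at the reacting atoms first, straight off the drawing: `C/[CH:2]=[N+:1](/C)[O-:5].C[C:4](C)=[N:9]C(F)(F)F>>C[C@H:2]1[N:1](C)[O:5][N:9](C(F)(F)F)[C:4]1(C)C`. As drawn, from left to right, this step is a 1,3-dipolar cycloaddition of a nitrone to an imine. This way round is one of two ways in which these two partners could add; calculation alone does not settle which way such partners take in an experiment. In the nitrone, C2 carries a methyl group and a hydrogen and is double-bonded to N1; N1 carries its own methyl group and O5, with a formal plus charge on N1 and a formal minus charge on O5. In the imine, C4 carries two methyl groups and is double-bonded to N9, and N9 carries the trifluoromethyl group. Two bonds form: C2-C4 joins the carbon ends of the two molecules, and O5-N9 joins the nitrone's oxygen to the imine's nitrogen. C2-N1 drops to a single bond, and C4-N9 drops to a single bond. In the product neither N1 nor O5 bears a formal charge, C2 is drawn as a stereocentre, and O5 stands between N1 and N9. At the saddle point the reacting atoms form a ring of five atoms, and the shape is endo: the trifluoromethyl group on N9 points to the side of N1. Barriers are heights above the separated molecules; barriers are told in electronic energy, at B3LYP-D3(BJ)/def2-SVP; nothing was optimised in a solvent model: the gas-phase geometries are kept, and the energy in such a model is computed on them as they are. This step's barrier is 21.3 kcal/mol in the gas phase and 22.3 kcal/mol in a conductor-like polarizable continuum model of toluene: a change of +1.0 kcal/mol. Across the 63 steps counted in this class, this change of medium moves the barrier by +1.9 kcal/mol in the median; +1.2 kcal/mol to +2.5 kcal/mol covers eight of ten steps; this step, itself not counted, lies below that span; most steps with a note of their own were left out of such counts, and so was this one. For a further step that belongs to this class, the barrier in the gas phase plus 1.9 kcal/mol serves as the estimate of the one in the conductor-like model of toluene; the margin that goes with the estimate is 0.7 kcal/mol (so far does the span reach from its median); the margin speaks of the shift alone and leaves open whether the continuum model is right. Carried out on this step, the rule gives 21.3 kcal/mol plus 1.9 kcal/mol, that is 23.2 kcal/mol; the barrier computed in the conductor-like model of toluene is 22.3 kcal/mol, a distance of 0.9 kcal/mol, outside the margin; the barrier in the gas phase, left as it is, lies 1.0 kcal/mol from the value computed in the conductor-like model of toluene.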